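`C=C[C:4]#[N+:9][O-:8].O=C1C=CC(=O)[CH:5]=[C:2]1Br`

Start with the ring of reacting atoms at the saddle point: five atoms, C4, N9, O8, C5 and C2. Where does each one come from? C4, N9 and O8 belong to `C=C[C:4]#[N+:9][O-:8]`, and C4 carries the vinyl group. C2 and C5 are the two carbons of one double bond of `O=C1C=CC(=O)[C:2](Br)=[CH:5]1`, a six-membered ring with two carbonyl groups; C2 carries the bromine and C5 a hydrogen.

The step drawn here, read from left to right, is a 1,3-dipolar cycloaddition of a nitrile oxide to an alkene.

What changes as you read from left to right? C4-C2 forms, and O8-C5 forms, so you have two new bonds. C4-N9 is drawn as a triple bond on the left and as a double bond on the right. C2-C5 drops to a single bond.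

The saddle point and the minima on both sides were optimised at B3LYP-D3(BJ)/def2-SVP, and every other level you will meet here is a single point on those geometries. Two questions are open. How high is the barrier, and how far does its number differ from level to level?

Unless something else is named, an energy here is an electronic energy at B3LYP-D3(BJ)/def2-SVP in the gas phase, and a barrier is counted from the separated molecules. Begin with the level of the optimisation. For the barrier you get a barrier of 6.5 kcal/mol in electronic energy above the separated molecules at B3LYP-D3(BJ)/def2-SVP in the gas phase. The whole step comes with a reaction energy of -32.4 kcal/mol in electronic energy between the separate, relaxed molecules of the two sides at B3LYP-D3(BJ)/def2-SVP in the gas phase.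

Now keep the basis set and remove the dispersion term. What do you see? The calculation gives a barrier of 16.5 kcal/mol in electronic energy above the separated molecules at B3LYP/def2-SVP//B3LYP-D3(BJ)/def2-SVP in the gas phase. Beside it stands a reaction energy of -22.6 kcal/mol in electronic energy between the separate, relaxed molecules of the two sides at B3LYP/def2-SVP//B3LYP-D3(BJ)/def2-SVP in the gas phase. At B3LYP-D3(BJ)/def2-SVP, in electronic energy, the D3(BJ) dispersion term lowers the barrier, counted from the separated molecules, by 10.0 kcal/mol.

Next, put the dispersion term back and change the basis set alone. What does B3LYP-D3(BJ)/def2-TZVP give? Here you find a barrier of 10.4 kcal/mol in electronic energy above the separated molecules at B3LYP-D3(BJ)/def2-TZVP//B3LYP-D3(BJ)/def2-SVP in the gas phase. For the whole step you find a reaction energy of -27.5 kcal/mol in electronic energy between the separate, relaxed molecules of the two sides at B3LYP-D3(BJ)/def2-TZVP//B3LYP-D3(BJ)/def2-SVP in the gas phase. Set against B3LYP-D3(BJ)/def2-SVP, B3LYP-D3(BJ)/def2-TZVP//B3LYP-D3(BJ)/def2-SVP raises the barrier, counted from the separated molecules, by 3.9 kcal/mol, both in electronic energy in the gas phase.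

One more level remains, with another functional on that basis set. What does ωB97X-D/def2-TZVP give? On those same geometries you get a barrier of 14.9 kcal/mol in electronic energy above the separated molecules at ωB97X-D/def2-TZVP//B3LYP-D3(BJ)/def2-SVP in the gas phase. The step as a whole comes with a reaction energy of -32.9 kcal/mol in electronic energy between the separate, relaxed molecules of the two sides at ωB97X-D/def2-TZVP//B3LYP-D3(BJ)/def2-SVP in the gas phase. Set against B3LYP-D3(BJ)/def2-SVP, ωB97X-D/def2-TZVP//B3LYP-D3(BJ)/def2-SVP raises the barrier, counted from the separated molecules, by 8.4 kcal/mol, both in electronic energy in the gas phase. Outside that comparison, ωB97M-V/def2-TZVP, which benchmarks usually find more accurate, gives this step a barrier of 10.9 kcal/mol and a reaction energy of -39.1 kcal/mol on the same geometries.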